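`CO/[CH:9]=[CH:1]\[CH:4]=[CH2:7].CCOC(=O)[C:6]#[CH:3]`

Six atoms make up the ring in which the bonds change: C7, C4, C1 and C9 of the four-carbon chain that carries the methoxy group, and C3 and C6 of the alkyne that carries the ester group. The reaction as drawn is `CO/[CH:9]=[CH:1]\[CH:4]=[CH2:7].CCOC(=O)[C:6]#[CH:3]>>CCOC(=O)[C:6]1=[CH:3][CH2:7][CH:4]=[CH:1][C@H:9]1OC`. Reading across the arrow, two bonds form, C7-C3 and C9-C6. C1-C9 drops to a single bond, and so does C7-C4. C4-C1 rises to a double bond. C3-C6 goes from a triple bond to a double bond. The methoxy group stays on C9 and the ester group stays on C6. The product carries a ring of six carbons.

The step drawn here, read from left to right, is a Diels-Alder reaction with an alkyne as the dienophile. Turning an acyl group about its bond to the alkyne carbon can give more than one saddle point, and only one of them is given here, so its barrier is not shown to be the lowest; in a check of twelve reactions of ester and ketone alkynes (b3lyp-d3bj with def2-svp, three starts each, one group turned) two or three were found, the next about as high as the lowest on ten.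

What I want from this saddle point is its height, and that raises some questions. When somebody quotes the barrier, which number is it? What becomes of that number as one kind of energy gives way to the next? And from which starting point is it counted? The saddle point stays one and the same structure through everything that comes now.

Here the level is ωB97M-V/def2-TZVP//B3LYP-D3(BJ)/def2-SVP in the gas phase, energies are told in electronic energy and a barrier is measured from the separated molecules, save where something else is named. The calculation gives a barrier of 18.9 kcal/mol above the separated molecules, in electronic energy at ωB97M-V/def2-TZVP//B3LYP-D3(BJ)/def2-SVP in the gas phase. Next comes a barrier of 20.3 kcal/mol above the separated molecules, in electronic energy with zero-point energy at ωB97M-V/def2-TZVP//B3LYP-D3(BJ)/def2-SVP in the gas phase. Enthalpy brings a barrier of 19.6 kcal/mol above the separated molecules, in enthalpy at ωB97M-V/def2-TZVP//B3LYP-D3(BJ)/def2-SVP in the gas phase. Free energy comes in with a barrier of 33.7 kcal/mol above the separated molecules, in free energy (harmonic, 1 atm) at ωB97M-V/def2-TZVP//B3LYP-D3(BJ)/def2-SVP in the gas phase.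

The soft vibrations get a treatment of their own. The entropy of each vibration is taken between that of a harmonic oscillator and that of a free rotor, closer to the rotor the softer the vibration, while the other vibrational terms stay harmonic. That treatment gives a barrier of 34.3 kcal/mol above the separated molecules, in free energy (low modes after Grimme, 1 atm) at ωB97M-V/def2-TZVP//B3LYP-D3(BJ)/def2-SVP in the gas phase. The other standard state comes with a barrier of 31.8 kcal/mol above the separated molecules, in free energy (harmonic, 1 M) at ωB97M-V/def2-TZVP//B3LYP-D3(BJ)/def2-SVP in the gas phase, and with a barrier of 32.4 kcal/mol above the separated molecules, in free energy (low modes after Grimme, 1 M) at ωB97M-V/def2-TZVP//B3LYP-D3(BJ)/def2-SVP in the gas phase.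

So far every figure has counted from the two molecules apart. Where else can the count begin? The two partners also form a complex, and that is a starting point of its own. From there the calculation has a barrier of 23.0 kcal/mol above the complex of the two partners, in electronic energy at ωB97M-V/def2-TZVP//B3LYP-D3(BJ)/def2-SVP in the gas phase. The free-energy figure from the same start is a barrier of 24.7 kcal/mol above the complex of the two partners, in free energy (low modes after Grimme, 1 M) at ωB97M-V/def2-TZVP//B3LYP-D3(BJ)/def2-SVP in the gas phase. How far apart do the two starting points lie? Counted from the complex of the two partners the barrier in electronic energy at B3LYP-D3(BJ)/def2-SVP in the gas phase is 6.6 kcal/mol higher than counted from the separated molecules. The depth of the complex is no sharp number here: in a double-zeta basis close partners borrow each other's basis functions, and that lowers both the complex and the transition state by a few kcal/mol against the separated molecules.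

Where does the step lead? The path ends with a reaction energy that comes to -60.7 kcal/mol between the minima at the two ends of the path, in electronic energy at B3LYP-D3(BJ)/def2-SVP in the gas phase. The step has a reaction energy that comes to -62.5 kcal/mol between the minima at the two ends of the path, in electronic energy at ωB97M-V/def2-TZVP//B3LYP-D3(BJ)/def2-SVP in the gas phase.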